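Take nothing on trust, and begin with what the drawing itself will bear. The molecule `[C:1](#[C:6]C1OCCO1)[CH2:7][B:3]1OCCO1` carries two five-membered rings, each with two ring oxygens. One of these rings holds a boron atom between its two oxygens; the other holds a carbon atom in that place. The second partner, `[CH2:9]=[O:5]`, is a carbon doubly bonded to oxygen, with two hydrogens on that carbon.

Now the labels. The boron is B3, and it sits on the methylene carbon C7. C7 is joined to C1, one end of the triple bond C6-C1. The far end, C6, bears the carbon between the two oxygens of the boron-free ring. On the other partner, C9 carries the double bond to O5.

As drawn, the whole change reads `C1COC([C:6]#[C:1][CH2:7][B:3]2OCCO2)O1.[CH2:9]=[O:5]>>C1COC([C:6](=[C:1]=[CH2:7])[CH2:9][O:5][B:3]2OCCO2)O1`. As drawn, from left to right, this step is a propargylboration of an aldehyde, in which the far end of the triple bond takes the carbonyl carbon over a ring of six.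

The drawing demands this much: C6-C9 and B3-O5 are new bonds, and C7-B3 breaks. C1-C7 rises to a double bond, C6-C1 drops from a triple to a double bond, and O5-C9 drops to a single bond. In the drawn product, O5 sits between C9 and B3, C9 hangs on C6, and C7 is a methylene end joined to C1. B3 keeps its two ring oxygens, and the ring on C6 is drawn unchanged.

Every figure needs its terms. Unless the sentence names something else, read every energy as electronic energy at B3LYP-D3(BJ)/def2-SVP in the gas phase and every barrier as measured from the complex of the two partners. Likewise, by bond order is meant the Wiberg bond order in the IAO basis.

Where do B3, O5, C6 and C9 stand on the climb, and what of C7-B3? On the computed path, once 25% of the stretch of the path in which the bonds change lies behind, the electronic energy at B3LYP-D3(BJ)/def2-SVP in the gas phase has come to 7.9 kcal/mol above the complex of the two partners; C6-C9 measures 2.75 Å (bond order 0.06), B3-O5 measures 1.81 Å (0.42), C7-B3 measures 1.63 Å (0.85).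

Where does the transition state lie? The transition state lies at 54% of the stretch of the path in which the bonds change.

How high is that saddle point? The calculation finds a barrier of 9.9 kcal/mol in electronic energy above the complex of the two partners at B3LYP-D3(BJ)/def2-SVP in the gas phase. Beside it stands a barrier of 10.8 kcal/mol in electronic energy above the complex of the two partners at ωB97M-V/def2-TZVP//B3LYP-D3(BJ)/def2-SVP in the gas phase.

Now look again at C6-C9, B3-O5 and C7-B3: once 54% of the stretch of the path in which the bonds change lies behind, the electronic energy at B3LYP-D3(BJ)/def2-SVP in the gas phase has come to 9.9 kcal/mol above the complex of the two partners; C6-C9 measures 2.25 Å (bond order 0.26), B3-O5 measures 1.56 Å (0.68), C7-B3 measures 1.72 Å (0.69).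

In the calculation, at 54% of that stretch the path is not yet at its end: the energy there lies 48.5 kcal/mol above the minimum at the product end of the path. The step carries a -38.6 kcal/mol reaction energy in electronic energy between the minima at the two ends of the path at B3LYP-D3(BJ)/def2-SVP in the gas phase.

Do the three bonds change together or one after the other? Along the path B3-O5 changes before C6-C9, and along the path C7-B3 lags behind B3-O5.

And where on the way does each of the three reach the middle of its change? B3-O5 reaches half of its change at 41% of the stretch of the path in which the bonds change, C6-C9 reaches half of its change at 66% of that stretch, and C7-B3 reaches half of its change at 70% of that stretch. The path runs in one stage.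

Early or late, then, and judged by what? Early or late is judged here by the bond orders: on average the three forming and breaking bonds have come 37% of their way at the transition state (early under 40%, late over 60%), which makes it early; the place on the way, in per cent of the stretch, is a second measure.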